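Look at what sits on the reacting atoms before anything else. In `COC(=O)[N:3]=[N+:5]=[N-:9]`, N3 carries the ester group, N5 in the middle bears the formal plus charge, and N9 at the far end bears the formal minus charge and no substituent. In `CCO[C:8]1=[CH:6]CCC1`, C8 carries the ethoxy group, while C6 carries one hydrogen. The carbon ring of this partner has five members. Now put the two partners side by side: `COC(=O)[N:3]=[N+:5]=[N-:9].CCO[C:8]1=[CH:6]CCC1>>CCO[C@:8]12CCC[C@H:6]1[N:9]=[N:5][N:3]2C(=O)OC`. The step drawn here, read from left to right, is a 1,3-dipolar cycloaddition of an azide to an alkene. What must change? Read the drawing: N3-C8 forms and N9-C6 forms, while N3-N5 drops to a single bond and C8-C6 drops to a single bond. The product holds a new five-membered ring beside the old one.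

Here is today's question: how high is the barrier of this step? From where do you count it? Does the number move when you change the level of theory? Does it move when you add a solvent model?

Fix the terms for every energy now: the setting, unless another is named: electronic energy, ωB97M-V/def2-TZVP//B3LYP-D3(BJ)/def2-SVP, the gas phase, with a barrier measured from the separated molecules. For this step the calculation finds a 15.2 kcal/mol barrier above the separated molecules, in electronic energy at ωB97M-V/def2-TZVP//B3LYP-D3(BJ)/def2-SVP in the gas phase. But the two partners also form a complex, and that gives you a second starting point. Counting from there, you get a 17.8 kcal/mol barrier above the complex of the two partners, in electronic energy at ωB97M-V/def2-TZVP//B3LYP-D3(BJ)/def2-SVP in the gas phase. And how far apart do the two zeros lie at the level of the geometries? Counted from the complex of the two partners the barrier in electronic energy at B3LYP-D3(BJ)/def2-SVP in the gas phase is 5.8 kcal/mol higher than counted from the separated molecules. One caution: in a basis of this size each partner borrows the other's basis functions once the two are close, which lowers the complex and the transition state by a few kcal/mol against the separated molecules (basis-set superposition).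

Now keep the geometries and change the level. What does each one give? On the geometries optimised at B3LYP-D3(BJ)/def2-SVP, the saddle point's and those of the minima on both sides, the barrier in electronic energy above the separated molecules in the gas phase comes to 7.0 kcal/mol at B3LYP-D3(BJ)/def2-SVP, 13.6 kcal/mol at B3LYP/6-31G(d), 11.8 kcal/mol at M06-2X/6-31G(d), 12.0 kcal/mol at PBE0-D3(BJ)/def2-TZVP and 15.2 kcal/mol at ωB97M-V/def2-TZVP. Let us go through the shifts against the geometry's own level, one at a time. To begin with, from B3LYP-D3(BJ)/def2-SVP to B3LYP/6-31G(d)//B3LYP-D3(BJ)/def2-SVP the barrier, counted from the separated molecules, rises by 6.6 kcal/mol; both barriers are in electronic energy in the gas phase. Next, from B3LYP-D3(BJ)/def2-SVP to M06-2X/6-31G(d)//B3LYP-D3(BJ)/def2-SVP the barrier, counted from the separated molecules, rises by 4.8 kcal/mol; both barriers are in electronic energy in the gas phase. Then, from B3LYP-D3(BJ)/def2-SVP to PBE0-D3(BJ)/def2-TZVP//B3LYP-D3(BJ)/def2-SVP the barrier, counted from the separated molecules, rises by 5.0 kcal/mol; both barriers are in electronic energy in the gas phase.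

What about a solvent model? Take the two models of the polar medium in turn, then the two of the other one. Going from the gas phase to a conductor-like polarizable continuum model of acetonitrile at B3LYP-D3(BJ)/def2-SVP, in electronic energy, moves the barrier, counted from the separated molecules, by 0.6 kcal/mol: the two values count as about the same. Next, going from the gas phase to the SMD (solvation model based on density) continuum model of acetonitrile at B3LYP-D3(BJ)/def2-SVP, in electronic energy, moves the barrier, counted from the separated molecules, by 0.6 kcal/mol: the two values count as about the same. Then, going from the gas phase to a conductor-like polarizable continuum model of toluene at B3LYP-D3(BJ)/def2-SVP, in electronic energy, moves the barrier, counted from the separated molecules, by 0.4 kcal/mol: the two values count as about the same. And going from the gas phase to the SMD (solvation model based on density) continuum model of toluene at B3LYP-D3(BJ)/def2-SVP, in electronic energy, moves the barrier, counted from the separated molecules, by 0.6 kcal/mol: the two values count as about the same.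

Where does the step lead? The step has a -24.8 kcal/mol reaction energy between the minima at the two ends of the path, in electronic energy at B3LYP-D3(BJ)/def2-SVP in the gas phase. The path shows a -30.1 kcal/mol reaction energy between the minima at the two ends of the path, in electronic energy at ωB97M-V/def2-TZVP//B3LYP-D3(BJ)/def2-SVP in the gas phase.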